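Reading the groups off the drawing of `[CH2:8]=[C:9](C)[O:3][CH2:5]/[CH:2]=[CH:6]/c1ccoc1`: C9 carries a methyl group, and its double bond goes to C8, a methylene end with no substituent. C9 also holds O3, an ether oxygen. On the other side of O3 comes C5, a methylene, joined to C2. C2 and C6 share a second carbon-carbon double bond, drawn as the (E) isomer, and each of these two carbons has one hydrogen. C6 carries the furan ring, attached through a ring carbon one atom removed from the carbon next to the ring oxygen. With labels the reactant is `C[C:9](=[CH2:8])[O:3][CH2:5]/[CH:2]=[CH:6]/c1ccoc1`.

The reacting atoms make a chain: C8, C9, O3, C5, C2, C6. Its two ends meet in the whole change, `C[C:9](=[CH2:8])[O:3][CH2:5]/[CH:2]=[CH:6]/c1ccoc1>>C[C:9]([CH2:8][C@H:6](c1ccoc1)[CH:2]=[CH2:5])=[O:3]`. C8-C6 forms, joining the methylene end to the carbon that bears the furan ring. O3-C5 breaks, which opens the ether. Along the chain, C9-O3 rises to a double bond and C5-C2 rises to a double bond, while C8-C9 drops to a single bond and C2-C6 drops to a single bond. At the transition state these atoms form a ring of six atoms, in a boat shape. The furan ring has no bond on the list of changes.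

One molecule goes in and one isomer comes out: `C=C[C@H](CC(C)=O)c1ccoc1`, labelled `C[C:9]([CH2:8][C@H:6](c1ccoc1)[CH:2]=[CH2:5])=[O:3]`. O3 is now the carbonyl oxygen of a methyl ketone, and the methyl group is still on C9. C8 is a methylene between the ketone carbon C9 and C6. C6 now has four single bonds: to its hydrogen, to the furan ring, to C8, and to C2. C2 and C5 make up a vinyl group on C6, with C5 as its methylene end. The product is drawn with one configuration at C6.

A card of this reaction's class is counted over 42 reactions that we have computed ourselves, each with a path that joins its two ends; each is, as drawn, a Claisen-type [3,3]-sigmatropic rearrangement of an allyl vinyl or allyl aryl ether, sulfide or amine; all of them are computed here along the path that passes through a boat-shaped saddle point, start from a 2,6-disubstituted allyl vinyl ether, and vary in the (E) group on the end carbon of the allyl part, with a methyl group on the oxygen-bearing vinyl carbon. The level is ωB97M-V/def2-TZVP//B3LYP-D3(BJ)/def2-SVP in the gas phase, the energies are electronic, and a barrier counts from the minimum at the reactant end of the path. The card's median barrier is 34.9 kcal/mol, and eight of ten of its barriers lie between 33.7 kcal/mol and 35.5 kcal/mol. Tried on its own members, each left out in turn, the median of the others misses the calculated barrier by 0.5 kcal/mol on the mean; 98% of these estimates lie within two kcal/mol. Left out in its turn, this reaction is given 35.0 kcal/mol. Its calculated barrier is 34.3 kcal/mol. Against the card's middle eight tenths this barrier lies inside the span. At 0.7 kcal/mol too high, the estimate's miss is about as large as the card's mean error of 0.5 kcal/mol. At the saddle point, for C8-C6 the card's middle eight tenths run from 2.38 Å to 2.45 Å, the card's estimate is 2.42 Å, the calculated length 2.46 Å; for O3-C5 the card's middle eight tenths run from 1.93 Å to 2.02 Å, the card's estimate is 1.97 Å, the calculated length 2.02 Å. By how far its bonds have changed, this is a central transition state.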